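`COC(=O)C[N+:4]([B-:7](F)(F)[CH2:5][CH:2]=[CH2:3])=[CH2:9]`

Two bonds are at stake, C3-C9, which has to be made, and C5-B7, which has to be broken, and the reaction as drawn is `COC(=O)C[N+:4]([B-:7](F)(F)[CH2:5][CH:2]=[CH2:3])=[CH2:9]>>COC(=O)C[N:4]([B:7](F)F)[CH2:9][CH2:3][CH:2]=[CH2:5]`. As drawn, from left to right, this step is a transfer of the allyl group from boron to the imine carbon within the adduct of an allylborane with an imine, over a ring of six, giving an aminoborane.

On the left, B7 holds two fluorines, N4 and C5, with a formal minus charge on B7 and a formal plus charge on N4. From C5 the chain runs on to C2 and then to C3, the terminal carbon of the double bond. N4 carries the methylene that bears the ester group, and a double bond to C9. On the right, both formal charges are gone and C3 and C9 are joined. C2-C5 rises to a double bond, C3-C2 drops to a single bond and N4-C9 drops to a single bond. Boron keeps its two fluorines and its bond to N4.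

We take our geometries from B3LYP-D3(BJ)/def2-SVP: the saddle point and the minima on both sides are optimised there, and every other level is a single point on those structures. At the saddle point the reacting atoms form a ring of six, in a chair. How high is the barrier over that ring? How far does the number differ from one level to the next, on structures that stay the same? And what energy separates the two ends of the path?

The setting, unless another is named: electronic energy, B3LYP-D3(BJ)/def2-SVP, the gas phase, with a barrier measured from the reactant at its lowest located minimum.

Let us look at the shifts before the barriers. We start with a change of basis set alone, and here with B3LYP-D3(BJ)/def2-SVP as the reference, B3LYP-D3(BJ)/6-31G(d)//B3LYP-D3(BJ)/def2-SVP moves the barrier, counted from the reactant at its lowest located minimum, by no more than 0.9 kcal/mol, in electronic energy in the gas phase: the two values count as about the same. We try another basis set with the functional kept, and with B3LYP-D3(BJ)/def2-SVP as the reference, B3LYP-D3(BJ)/def2-TZVP//B3LYP-D3(BJ)/def2-SVP gives a barrier, counted from the reactant at its lowest located minimum, that is 1.2 kcal/mol higher, in electronic energy in the gas phase. Now we change functional and basis set at once, and with B3LYP-D3(BJ)/def2-SVP as the reference, M06-2X/6-311+G(d,p)//B3LYP-D3(BJ)/def2-SVP gives a barrier, counted from the reactant at its lowest located minimum, that is 1.7 kcal/mol higher, in electronic energy in the gas phase. Our last level also differs in both, and with B3LYP-D3(BJ)/def2-SVP as the reference, PBE0-D3(BJ)/def2-TZVP//B3LYP-D3(BJ)/def2-SVP gives a barrier, counted from the reactant at its lowest located minimum, that is 1.4 kcal/mol lower, in electronic energy in the gas phase.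

Now for the barriers themselves. In the calculation, level after level on the same structures (the saddle point and the minima on both sides, from B3LYP-D3(BJ)/def2-SVP), the barrier in electronic energy above the reactant at its lowest located minimum in the gas phase reads 4.4 kcal/mol at B3LYP-D3(BJ)/def2-SVP, 3.5 kcal/mol at B3LYP-D3(BJ)/6-31G(d), 5.6 kcal/mol at B3LYP-D3(BJ)/def2-TZVP, 6.1 kcal/mol at M06-2X/6-311+G(d,p) and 3.0 kcal/mol at PBE0-D3(BJ)/def2-TZVP.

We turn to the two ends of the path. The step carries a reaction energy of -25.7 kcal/mol in electronic energy between the reactant and the product, each at its lowest located minimum at B3LYP-D3(BJ)/def2-SVP in the gas phase, and beside it we write a reaction energy of -26.5 kcal/mol in electronic energy between the reactant and the product, each at its lowest located minimum at B3LYP-D3(BJ)/6-31G(d)//B3LYP-D3(BJ)/def2-SVP in the gas phase. Next on the board come a reaction energy of -25.6 kcal/mol in electronic energy between the reactant and the product, each at its lowest located minimum at B3LYP-D3(BJ)/def2-TZVP//B3LYP-D3(BJ)/def2-SVP in the gas phase and a reaction energy of -26.1 kcal/mol in electronic energy between the reactant and the product, each at its lowest located minimum at M06-2X/6-311+G(d,p)//B3LYP-D3(BJ)/def2-SVP in the gas phase. The column closes with a reaction energy of -27.5 kcal/mol in electronic energy between the reactant and the product, each at its lowest located minimum at PBE0-D3(BJ)/def2-TZVP//B3LYP-D3(BJ)/def2-SVP in the gas phase.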